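`C[C:3](=O)/[C:1](C)=[CH:7]/C`

Before any energy is quoted, what has to happen to the bonds? C3-H7 forms, C7-H7 breaks and C3-C1 breaks. The starting molecule is `C[C:3](=O)/[C:1](C)=[CH:7]/C`. In it the acetyl carbon C3 is attached to C1, C1 is doubly bonded to C7, and C7 carries H7 and a methyl group. The hydrogen leaves C7 and ends on C3, while C3 parts from C1. What remains of the alkene is `C[C:7]#[C:1]C`, drawn with a triple bond between C7 and C1; the acetyl group, now bearing H7, is `C[CH:3]=O`. At the saddle point the reacting atoms C3, C1, C7 and H7 form a ring of four atoms.

What must be fixed before a barrier means anything? The level, the medium, the kind of energy and the zero. Here barriers are counted from the minimum at the reactant end of the path; unless something else is named they are given in electronic energy, in the gas phase, at B3LYP-D3(BJ)/def2-SVP. The saddle point and the minima on both sides of it were optimised at B3LYP-D3(BJ)/def2-SVP; every other level named below is a single point on those structures.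

How high is the climb at the geometry's own level? The calculation finds a barrier of 94.8 kcal/mol in electronic energy above the minimum at the reactant end of the path at B3LYP-D3(BJ)/def2-SVP in the gas phase. And where does the path end? The same structures yield a reaction energy in electronic energy between the minima at the two ends of the path at B3LYP-D3(BJ)/def2-SVP in the gas phase that comes to 40.3 kcal/mol.

Which level comes next, going by the names? The single points on these structures give a barrier of 94.5 kcal/mol in electronic energy above the minimum at the reactant end of the path at B3LYP/def2-SVP//B3LYP-D3(BJ)/def2-SVP in the gas phase. As for the difference, at B3LYP-D3(BJ)/def2-SVP, in electronic energy, the D3(BJ) dispersion term moves the barrier, counted from the minimum at the reactant end of the path, by 0.4 kcal/mol, which counts as about the same. For the two ends of the path, this level has a reaction energy in electronic energy between the minima at the two ends of the path at B3LYP/def2-SVP//B3LYP-D3(BJ)/def2-SVP in the gas phase that comes to 38.3 kcal/mol.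

What does a level with another name in both of its parts say of the same saddle point? The single points come to a barrier of 94.8 kcal/mol in electronic energy above the minimum at the reactant end of the path at M06-2X/def2-TZVP//B3LYP-D3(BJ)/def2-SVP in the gas phase. The products' end is then reached with a reaction energy in electronic energy between the minima at the two ends of the path at M06-2X/def2-TZVP//B3LYP-D3(BJ)/def2-SVP in the gas phase that comes to 36.5 kcal/mol. How far is this barrier from the one at the geometry's own level? On that count, set against B3LYP-D3(BJ)/def2-SVP, M06-2X/def2-TZVP//B3LYP-D3(BJ)/def2-SVP moves the barrier, counted from the minimum at the reactant end of the path, by 0.1 kcal/mol, which counts as about the same, both in electronic energy in the gas phase.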